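Let us start with what you can read off the drawings. One partner is `C[NH:8][CH:9]=O`: N8 carries a methyl group and a hydrogen, and it is bonded to C9, the formyl carbon, which holds a double-bonded oxygen and a hydrogen. The other partner is `N/[CH:5]=[CH:4]\O`: a carbon-carbon double bond whose C5 end bears an amino group and whose C4 end bears a hydroxyl group. The product is `C[NH:8][C@H:4](O)[C@H:5](N)[CH:9]=O`.

Which bonds have to change? C9-C5 forms. N8-C4 forms. N8-C9 breaks. C4-C5, drawn double in the reactant, drops to a single bond. The four reacting atoms C9, C5, C4 and N8 make up a ring of four atoms at the transition state. So the formyl carbon ends up on one carbon of the former double bond and the nitrogen on the other.

What would you expect with nothing but these drawings? The forecaster reasoned that C5 is the attacking end of the double bond because it carries the amino group, a mistaken reason, since an amino group makes the far carbon, here C4, nucleophilic rather than its own. It expected C5 to strike the carbonyl carbon C9 at the outset, with positive charge building on C4 under the support of the hydroxyl oxygen. The forecaster thought that N8 would leave C9 only afterwards and would then swing across to C4. The forecaster argued that a charge-separated intermediate could not survive without a surrounding medium, so it expected a single saddle point with two stages inside it. The forecaster judged that splitting an amide bond should be costly, and it expected the delivery of N8 to C4 to be geometrically demanding, so the barrier should be high. The forecaster held that the bulk of the reorganisation would come behind the carbon-carbon contact, so the transition state should lie on the late side.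

Now walk along the path. Two conventions are needed for that. For the bonding: by bond order is meant the Wiberg bond order in the IAO basis, by charge the IAO charge. For the energies: barriers are counted from the complex of the two partners; unless something else is named they are given in electronic energy, in the gas phase, at B3LYP-D3(BJ)/def2-SVP.

Look at the four-atom ring on the reactant side of the summit and ask how each of the three bonds stands there. The calculation gives this answer: 25% into the stretch of the path in which the bonds change, the electronic energy at B3LYP-D3(BJ)/def2-SVP in the gas phase stands at 42.8 kcal/mol above the complex of the two partners; C9-C5 is 2.00 Å long (bond order 0.36), N8-C4 is 2.41 Å long (0.06), N8-C9 is 1.46 Å long (0.95).

Where is the summit? According to the calculation, the transition state comes at 35% of the stretch of the path in which the bonds change. On the position of that point: the blind forecast that the transition state would be late does not hold: judged by how far the bond changes have come, the transition state is central.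

How high is it? At the top the calculation finds a barrier of 47.2 kcal/mol in electronic energy above the complex of the two partners at B3LYP-D3(BJ)/def2-SVP in the gas phase. A single-point energy on the same geometry yields a barrier of 47.8 kcal/mol in electronic energy above the complex of the two partners at ωB97M-V/def2-TZVP//B3LYP-D3(BJ)/def2-SVP in the gas phase. On the height: the blind forecast of 35.0 kcal/mol for the barrier in electronic energy above the complex of the two partners at B3LYP-D3(BJ)/def2-SVP in the gas phase came out 12.2 kcal/mol too low.

Next, go past the summit and look at the amide bond and at the nitrogen's new contact with C4. In the calculation, 75% into the stretch of the path in which the bonds change, the electronic energy at B3LYP-D3(BJ)/def2-SVP in the gas phase stands at 24.6 kcal/mol above the complex of the two partners; C9-C5 is 1.56 Å long (bond order 0.90), N8-C4 is 1.51 Å long (0.89), N8-C9 is 1.90 Å long (0.39).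

What about the sequence of the bond changes? For the new carbon-carbon bond, C9-C5 reaches half of its change at 29% of the stretch of the path in which the bonds change. For the amide bond, N8-C9 reaches half of its change at 57% of that stretch. On the sequence: the blind forecast that C9-C5 would change before N8-C9 along the path holds: along the path N8-C9 lags behind C9-C5.

And does the path divide into separate phases? On its shape: the forecast that the path would run in two stages does not hold: along the path the bonds change in one stage.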